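The reactant `[H]/[N:6]=[CH:7]\[CH2:1][CH:3](O)[OH:9]` is a geminal diol: C3 bears two hydroxyl groups and one hydrogen, and one of those hydroxyl groups has O9 as its oxygen and H9 as its hydrogen. Next to C3 stands C1, a methylene carbon whose only other substituents are two hydrogens and C7. C7 bears one hydrogen and a double bond to N6, and N6 carries one unnamed hydrogen of its own, which completes an imine group. All atoms are drawn neutral. The products as drawn are `O[CH:3]=[O:9]` and `[NH2:6][CH:7]=[CH2:1]`. A class means here the same pattern of bonds that form, break or change their order, between the same elements; its members are steps of two public data sets, computed anew. One molecule enters the step and two leave it. H9 is the atom that passes from oxygen to nitrogen: O9-H9 breaks and N6-H9 forms. C3-C1 breaks, the one carbon-carbon bond lost in the step, and this parts C3, with its two oxygens, from C1 and C7. C3-O9 rises to a double bond, and C3 now bears that carbonyl oxygen, its hydrogen and the remaining hydroxyl group, which takes part in none of the bond changes: this product is formic acid. C1-C7 rises to a double bond and C7-N6 drops to a single bond: this product is vinylamine, with C1 as the methylene end of the new double bond and N6 as an amino nitrogen bearing the former H9 beside its original hydrogen. At the saddle point the reacting atoms form a ring of six atoms, namely H9, O9, C3, C1, C7 and N6. Counted from the minimum at the reactant end of the path: electronic energies, gas phase, geometries from B3LYP-D3(BJ)/def2-SVP throughout. From M06-2X/def2-TZVP to ωB97M-V/def2-TZVP this step's barrier goes from 35.4 kcal/mol to 36.3 kcal/mol: by +0.9 kcal/mol. Eight of ten of the 31 steps of its class computed alike show a move between -0.1 kcal/mol and +1.4 kcal/mol, with a median of +0.5 kcal/mol: this step lies inside that span. The class's median move, +0.5 kcal/mol, is small: what counts on a next step of this class computed alike is the allowance: the barrier at M06-2X/def2-TZVP with the median added came within 0.9 kcal/mol of the barrier at ωB97M-V/def2-TZVP in eight of ten or more of these steps. For this step too the sum came within the allowance: 35.9 kcal/mol, 0.4 kcal/mol from its barrier at ωB97M-V/def2-TZVP; with nothing added the two barriers lie 0.9 kcal/mol apart; this step is one of the 31 steps counted.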